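Exam question: starting from the structures, follow the reaction `C[c:9]1nc[cH:5][n:8][n:6]1.CS[C:1]#[C:2]C>>CS[c:1]1[c:9](C)nc[cH:5][c:2]1C.[N:8]#[N:6]` along its path and state where the transition state lies and how the changes of the bonds are ordered.

`C[c:9]1nc[cH:5][n:8][n:6]1` is a six-membered ring with three nitrogen atoms. In the labelled drawing a methyl group sits on C9, and C5 carries a hydrogen. C9 is bonded to N6 and to the unlabelled ring nitrogen, C5 to N8 and to an unlabelled ring carbon that bears hydrogen, and N6 and N8 are neighbours. In `C[C:2]#[C:1]SC` C1 and C2 are joined by a triple bond; a methylthio group sits on C1 and a methyl group on C2.

Two bonds form, C9-C1 and C5-C2, and two break, C9-N6 and N8-C5. The bond C9-C1 joins the carbon with the methyl group to the carbon with the methylthio group. The bond C5-C2 joins the carbon with the hydrogen to the carbon with the other methyl group. N6 and N8 leave as `N#N`. The ring of `CSc1c(C)ccnc1C` again has six atoms, now with one nitrogen among them.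

As drawn, from left to right, this step is a Diels-Alder reaction of a triazine or pyridazine with an alkyne in which dinitrogen leaves in the same kinetic step. From the saddle point the path followed at this level leads down to the aromatic ring and N2 and passes the bicyclic adduct's geometry without stopping at a minimum.

Barriers are counted from the complex of the two partners; unless something else is named they are given in electronic energy, in the gas phase, at B3LYP-D3(BJ)/def2-SVP, and by bond order is meant the Wiberg bond order in the IAO basis.

Where does the transition state lie? The transition state comes at 14% of the stretch of the path in which the bonds change. The path runs in two stages through a single transition state, with no minimum between them. Judged by how far the bond changes have come at the transition state, 19% on average (under 40% early, over 60% late), the transition state is early; the per cent of the stretch says where it lies on the way, which is another measure.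

How high is the barrier? In the calculation the climb comes out as a 29.3 kcal/mol barrier in electronic energy above the complex of the two partners at B3LYP-D3(BJ)/def2-SVP in the gas phase. Beside it stands a 32.5 kcal/mol barrier in electronic energy above the complex of the two partners at ωB97M-V/def2-TZVP//B3LYP-D3(BJ)/def2-SVP in the gas phase.

The atoms to look at are C5 and C2, then C9 and C1, with N6 and N8 beside them: 14% into the stretch of the path in which the bonds change, the electronic energy at B3LYP-D3(BJ)/def2-SVP in the gas phase stands at 29.3 kcal/mol above the complex of the two partners; C9-C1 is 2.54 Å long (bond order 0.21), C5-C2 is 1.96 Å long (0.46), C9-N6 is 1.38 Å long (1.27), N8-C5 is 1.39 Å long (1.21).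

Which of C5-C2 and C9-C1 has come further at the transition state? At the transition state, C9-C1 is less advanced than C5-C2.

Do C9-C1, C5-C2, C9-N6 and N8-C5 change together or one after the other? Along the path C9-N6 lags behind C5-C2, and along the path C9-C1 changes before N8-C5. Along the path N8-C5 and C9-N6 change together. Of the new bonds, C5-C2 and C9-C1, C5-C2 is half changed at 21% of the stretch of the path in which the bonds change, and C9-C1 is half changed at 36% of that stretch. For the bonds that break, C9-N6 and N8-C5, C9-N6 is half changed at 69% of that stretch, and N8-C5 is half changed at 69% of that stretch.

Now look at C9-N6 and N8-C5 once more: 98% into the stretch of the path in which the bonds change, the electronic energy at B3LYP-D3(BJ)/def2-SVP in the gas phase stands at 60.5 kcal/mol below the complex of the two partners; C9-C1 is 1.43 Å long (bond order 1.27), C5-C2 is 1.41 Å long (1.32), C9-N6 is 2.31 Å long (0.08), N8-C5 is 2.35 Å long (0.08). At 98% of that stretch the path is not yet at its end: the energy there lies 28.0 kcal/mol above the minimum at the product end of the path. For the step the calculation gives a reaction energy of -88.5 kcal/mol in electronic energy between the minima at the two ends of the path at B3LYP-D3(BJ)/def2-SVP in the gas phase.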